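On the left of `C/[C:5](=[CH:1]/[CH:7]=[N:8]/C(F)F)[O:2][SiH:9](C)C>>C[C:5](/[CH:1]=[CH:7]\[N:8](C(F)F)[SiH:9](C)C)=[O:2]`, a dimethylsilyl group, its silicon Si9 also bearing one hydrogen, sits on O2, and a difluoromethyl group sits on N8, the nitrogen at the other end of the chain. The step drawn here, read from left to right, is a 1,5-shift of a silyl group from oxygen to nitrogen. The reactant `C/[C:5](=[CH:1]/[CH:7]=[N:8]/C(F)F)[O:2][SiH:9](C)C` is an open-chain molecule that holds a silyl enol ether and an imine: O2 stands on C5, a double bond joins C5 to C1, a single bond joins C1 to C7, and a double bond joins C7 to N8. C5 also carries a methyl group. As drawn, O2 and C7 lie cis across the C1-C5 double bond. The product `C[C:5](=[O:2])/[CH:1]=[CH:7]\[N:8](C(F)F)[SiH:9](C)C`, an open-chain isomer of the reactant, is a methyl ketone with C5 as its carbonyl carbon; its nitrogen N8 now bears the silyl group beside the difluoromethyl group. The one new bond between heavy atoms that the drawing adds at silicon is N8-Si9, and O2-Si9 is lost. Along the chain, C5-O2 rises to a double bond, C1-C5 drops to a single bond, C7-C1 rises to a double bond, and N8-C7 drops to a single bond. In the product, C5 and N8 are drawn cis across the C7-C1 double bond. Everything here is at B3LYP-D3(BJ)/def2-SVP in the gas phase, the geometries and harmonic frequencies too; the class is one in which one molecule becomes another; for both reaction energies the reactant side's energy is taken off the product side's: a difference between the reactant and the product, each at its lowest located minimum. This step's reaction energy is -0.8 kcal/mol in electronic energy and -0.4 kcal/mol with zero-point energy: a correction of +0.4 kcal/mol. The correction is a change in zero-point energy, the energy that every vibration keeps even at absolute zero: no molecule is gained or lost here, so the correction reflects stiffer or softer vibrations, not more or fewer of them. Whatever the class, over 14,077 computed steps in which one molecule becomes another, the largest with 26 non-hydrogen atoms, the middle one of the corrections is 0.0 kcal/mol; four in five stay between -0.9 kcal/mol and +1.8 kcal/mol; a step of an unknown class can go by its electronic reaction energy alone, give or take 1.8 kcal/mol. For the 66 steps counted in this class alone the correction has a median of +0.7 kcal/mol and spans +0.3 kcal/mol to +1.0 kcal/mol in four cases of five; the step told here stands inside that range. The reaction energy with zero-point energy of a further step of this class is estimated by its electronic reaction energy plus 0.7 kcal/mol, the margin being 0.4 kcal/mol (how far that range reaches from its median); neither margin says how accurate a reaction energy is at this level: each measures the spread of the correction. Here the rule by the count of molecules leaves -0.8 kcal/mol as it stands, and the calculation gives -0.4 kcal/mol: a gap of 0.4 kcal/mol, inside that rule's margin of 1.8 kcal/mol. The class's rule, worked likewise: -0.8 kcal/mol plus 0.7 kcal/mol gives -0.1 kcal/mol, 0.3 kcal/mol from the computed -0.4 kcal/mol, inside the class's margin of 0.4 kcal/mol; the nearer estimate is the class's.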